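`FC(F)[C:4]1=[CH:6]CCC1.C[C:2](=[O:7])[O:10][OH:8]>>FC(F)[C@@:4]12CCC[C@@H:6]1[O:8]2.C[C:2]([OH:7])=[O:10]`

`FC(F)(F)[C:4]1=[CH:6]CCC1.C[C:2](=[O:7])[O:10][OH:8]>>FC(F)(F)[C@:4]12CCC[C@H:6]1[O:8]2.C[C:2]([OH:7])=[O:10]`

Taken from left to right as drawn, the one reaction is an epoxidation of an alkene by a peracid (the Prilezhaev reaction) and so is the other.

In the difluoromethyl member and the trifluoromethyl member alike, the peracid stands on the left-hand side and acetic acid on the right-hand side. In the peracid, C2 carries O7 by a double bond and O10 by a single bond, and a chain runs from O10 through O8 to H8. Beside the peracid stands a five-membered carbocycle whose double bond joins C4 and C6. On the right-hand side, that five-membered ring is fused to a three-membered epoxide ring. O8 is the oxygen of the epoxide, bonded to both C4 and C6. In both members, three bonds are new on the right-hand side: C4-O8, C6-O8 and H8-O7. Two are gone: O8-H8 and O8-O10. C4-C6 drops to a single bond, C2-O7 drops to a single bond, and O10-C2 rises to a double bond. The one group that differs is the substituent on C4: the difluoromethyl group in the difluoromethyl member, the trifluoromethyl group in the trifluoromethyl member. On both sides it sits directly on C4, an atom whose bonds change, and C6 is the neighbour of C4.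

Which member has the lower, that is the more negative, reaction energy is said only for differences above 1.0 kcal/mol; the four reaction energies are electronic energies, computed for the gas phase; a reaction energy is, for both members, the difference between the separate, relaxed molecules of the two sides, left-hand side subtracted from right-hand side; the structures of reactants and products were optimised once, at B3LYP-D3(BJ)/def2-SVP, and both levels use them.

The difluoromethyl member's reaction energy at B3LYP/def2-SVP amounts to -51.4 kcal/mol, the trifluoromethyl member's to -50.2 kcal/mol; the difference comes to 1.2 kcal/mol, and the lower value belongs to the difluoromethyl member.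

At B3LYP-D3(BJ)/def2-SVP the difluoromethyl member shows a reaction energy of -51.8 kcal/mol, the trifluoromethyl member one of -50.6 kcal/mol: the difluoromethyl member is lower in reaction energy by 1.2 kcal/mol.

Run the trifluoromethyl member's reaction forwards and the difluoromethyl member's backwards, on paper: the energy of that exchange is the trifluoromethyl member's reaction energy less the difluoromethyl member's.

The step from B3LYP/def2-SVP to B3LYP-D3(BJ)/def2-SVP changes the reaction energy of the difluoromethyl member by -0.4 kcal/mol and that of the trifluoromethyl member by -0.4 kcal/mol; the difference is +1.2 kcal/mol both times: unchanged to the tenth.

From 412 reactions of this class 570 pairs were formed and counted: by size, reaction energies shift by 0.1 kcal/mol in the median and differences change by 0.1 kcal/mol; eight in ten differences change by no more than 0.2 kcal/mol; of 315 pairs with a lower member at B3LYP/def2-SVP, that member is still the lower at B3LYP-D3(BJ)/def2-SVP in 309, the other one in none, and the call is too close in 6; that count includes this pair.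

On a further pair from this class, estimate the difference at B3LYP-D3(BJ)/def2-SVP by the one at B3LYP/def2-SVP; eight times out of ten the two lie within 0.2 kcal/mol; the lower member stays the lower in 309 of 315 pairs that can be ranked; here the difference is no steadier than a single reaction energy, whose median shift is 0.1 kcal/mol against 0.1 kcal/mol; the accuracy of either level is not what these counts test.

The rule holds exactly here: the difference is the same to the tenth at both settings; at B3LYP/def2-SVP as at B3LYP-D3(BJ)/def2-SVP, the lower reaction energy belongs to the difluoromethyl member.

How often such an estimate holds was counted on some computed cases of the class; for further cases it may hold less often.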